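`C[C:2]1=[N:7][C@H:9](C)[CH2:5]1`

How much does the barrier of this ring opening move when the group on C2 is changed, and what moves along with it?

Start with the bonds, the same ones in every member. C5-C9 is the one bond that breaks, and no bond forms between atoms that were apart. Three bonds change their order: C5-C2 rises to a double bond, N7-C9 rises to a double bond, and C2-N7 drops to a single bond. Every other bond stays as drawn. You can read all of this off the methyl member, `C[C:2]1=[N:7][C@H:9](C)[CH2:5]1>>C[C:2](/[N:7]=[CH:9]/C)=[CH2:5]`. The reactant is a four-membered ring holding one nitrogen atom and one double bond. The product is an open chain with two double bonds joined through one single bond. Read the labels on that chain: C5 is now a methylene end, doubly bonded to C2, and C9 carries a hydrogen and a methyl group, doubly bonded to N7. All twelve members open in this way, and the labels C2, C5, N7 and C9 stand for the same atoms in each. C5 and C9 carry the same groups throughout.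

What differs is one group, the one on C2. That atom belongs to two of the changing bonds, C5-C2 and C2-N7, so the group stands directly on the reacting part of the molecule. In the reactant it sits on a carbon doubly bonded to nitrogen, and in the product on a carbon doubly bonded to carbon.

Now sort the members by the atom that joins the group to the ring. In the propanoyl member, `CCC(=O)C1=N[C@@H](C)C1`, the ethoxycarbonyl member, `CCOC(=O)C1=N[C@@H](C)C1`, and the trifluoroacetyl member, `C[C@@H]1CC(C(=O)C(F)(F)F)=N1`, that atom is a carbon double-bonded to oxygen. In the 4-(trifluoromethyl)phenyl, 4-nitrophenyl, 4-pyridyl, 4-methoxyphenyl and pentafluorophenyl members it is a carbon of a six-membered ring. Those rings differ at the position opposite the point of attachment, where the 4-pyridyl ring has its nitrogen, while the pentafluorophenyl ring bears fluorine on all five free positions. In the acetoxymethyl and methyl members the joining atom is a saturated carbon, and the acetoxymethyl member has an oxygen on that carbon. The nitro member joins through nitrogen, and the chloro member through chlorine. That makes five kinds of attachment.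

How high is the climb for each of them, and do neighbours in this sorting stay neighbours in energy? A word on the energies before they come: what follows is electronic energy at ωB97M-V/def2-TZVP on geometries from B3LYP-D3(BJ)/def2-SVP in the gas phase wherever nothing else is named, with each barrier counted from the reactant at its lowest located minimum.

Take the propanoyl group beside the ring with the trifluoromethyl group: the barrier in electronic energy above the reactant at its lowest located minimum at ωB97M-V/def2-TZVP//B3LYP-D3(BJ)/def2-SVP in the gas phase for the propanoyl member, 34.0 kcal/mol, and that for the 4-(trifluoromethyl)phenyl member, 34.8 kcal/mol, are about the same. The ethoxycarbonyl group and the nitro group belong to different kinds of attachment, and here the barrier in electronic energy above the reactant at its lowest located minimum at ωB97M-V/def2-TZVP//B3LYP-D3(BJ)/def2-SVP in the gas phase for the ethoxycarbonyl member, 33.6 kcal/mol, and that for the nitro member, 33.4 kcal/mol, are about the same. Two rings that each hold a further nitrogen, one in a nitro group and one inside the ring, stand side by side: the barrier in electronic energy above the reactant at its lowest located minimum at ωB97M-V/def2-TZVP//B3LYP-D3(BJ)/def2-SVP in the gas phase for the 4-nitrophenyl member, 34.6 kcal/mol, and that for the 4-pyridyl member, 34.6 kcal/mol, are about the same. Put a chlorine on C2 next to the trifluoroacetyl group, and the barrier in electronic energy above the reactant at its lowest located minimum at ωB97M-V/def2-TZVP//B3LYP-D3(BJ)/def2-SVP in the gas phase for the trifluoroacetyl member, 32.9 kcal/mol, is lower than that for the chloro member, 35.9 kcal/mol. With fluorines round a ring on one side and a saturated carbon on the other, the barrier in electronic energy above the reactant at its lowest located minimum at ωB97M-V/def2-TZVP//B3LYP-D3(BJ)/def2-SVP in the gas phase for the pentafluorophenyl member, 35.0 kcal/mol, and that for the acetoxymethyl member, 34.4 kcal/mol, are about the same. The 4-methoxyphenyl ring comes with a barrier for the 4-methoxyphenyl member of 35.2 kcal/mol in electronic energy above the reactant at its lowest located minimum at ωB97M-V/def2-TZVP//B3LYP-D3(BJ)/def2-SVP in the gas phase. The methyl group comes with a barrier for the methyl member of 36.0 kcal/mol in electronic energy above the reactant at its lowest located minimum at ωB97M-V/def2-TZVP//B3LYP-D3(BJ)/def2-SVP in the gas phase. The whole set spans a range of 3.1 kcal/mol between the lowest and the highest value of the barrier in electronic energy above the reactant at its lowest located minimum at ωB97M-V/def2-TZVP//B3LYP-D3(BJ)/def2-SVP in the gas phase in the series. Next to it stands a range of 3.2 kcal/mol between the lowest and the highest value of the barrier in electronic energy above the reactant at its lowest located minimum at B3LYP-D3(BJ)/def2-SVP in the gas phase in the series.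

Now step inside the saddle point. Charges are IAO charges and bond orders are Wiberg bond orders in the IAO basis, at B3LYP-D3(BJ)/def2-SVP. How far have the changing bonds come there? The transition state is central in all twelve members.

Which atom is worth watching from member to member? C5 and C9 are the two ends of the bond that breaks, so take C5. Two groups joined through a carbon double-bonded to oxygen give C5 with a charge of -0.32 e at the transition state of the trifluoroacetyl member and C5 with a charge of -0.33 e at the transition state of the propanoyl member. Two groups from other kinds of attachment give C5 with a charge of -0.37 e at the transition state of the methyl member and C5 with a charge of -0.37 e at the transition state of the chloro member.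

Leave the saddle point and compare the two ends of the reaction, one kind of attachment at a time. The three groups joined through a carbon double-bonded to oxygen come with a reaction energy for the propanoyl member of -3.9 kcal/mol in electronic energy between the separate, relaxed molecules of the two sides at ωB97M-V/def2-TZVP//B3LYP-D3(BJ)/def2-SVP in the gas phase, a reaction energy for the ethoxycarbonyl member of -4.9 kcal/mol in electronic energy between the separate, relaxed molecules of the two sides at ωB97M-V/def2-TZVP//B3LYP-D3(BJ)/def2-SVP in the gas phase and a reaction energy for the trifluoroacetyl member of -5.5 kcal/mol in electronic energy between the separate, relaxed molecules of the two sides at ωB97M-V/def2-TZVP//B3LYP-D3(BJ)/def2-SVP in the gas phase. Three of the phenyl rings carry a reaction energy for the 4-(trifluoromethyl)phenyl member of -1.1 kcal/mol in electronic energy between the separate, relaxed molecules of the two sides at ωB97M-V/def2-TZVP//B3LYP-D3(BJ)/def2-SVP in the gas phase, a reaction energy for the 4-nitrophenyl member of -1.5 kcal/mol in electronic energy between the separate, relaxed molecules of the two sides at ωB97M-V/def2-TZVP//B3LYP-D3(BJ)/def2-SVP in the gas phase and a reaction energy for the 4-methoxyphenyl member of 0.0 kcal/mol in electronic energy between the separate, relaxed molecules of the two sides at ωB97M-V/def2-TZVP//B3LYP-D3(BJ)/def2-SVP in the gas phase. The remaining two rings show a reaction energy for the 4-pyridyl member of -1.7 kcal/mol in electronic energy between the separate, relaxed molecules of the two sides at ωB97M-V/def2-TZVP//B3LYP-D3(BJ)/def2-SVP in the gas phase and a reaction energy for the pentafluorophenyl member of -2.2 kcal/mol in electronic energy between the separate, relaxed molecules of the two sides at ωB97M-V/def2-TZVP//B3LYP-D3(BJ)/def2-SVP in the gas phase. For the saturated carbons there is a reaction energy for the acetoxymethyl member of -2.9 kcal/mol in electronic energy between the separate, relaxed molecules of the two sides at ωB97M-V/def2-TZVP//B3LYP-D3(BJ)/def2-SVP in the gas phase, beside a reaction energy for the methyl member of -2.0 kcal/mol in electronic energy between the separate, relaxed molecules of the two sides at ωB97M-V/def2-TZVP//B3LYP-D3(BJ)/def2-SVP in the gas phase. The attachments through nitrogen and chlorine bring a reaction energy for the nitro member of -4.6 kcal/mol in electronic energy between the separate, relaxed molecules of the two sides at ωB97M-V/def2-TZVP//B3LYP-D3(BJ)/def2-SVP in the gas phase and a reaction energy for the chloro member of -2.4 kcal/mol in electronic energy between the separate, relaxed molecules of the two sides at ωB97M-V/def2-TZVP//B3LYP-D3(BJ)/def2-SVP in the gas phase.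

Does the reaction energy go along with the barrier across these twelve members?

Among the twelve members, in twenty-four of the twenty-five pairs that differ in both, the lower barrier in electronic energy above the reactant at its lowest located minimum at ωB97M-V/def2-TZVP//B3LYP-D3(BJ)/def2-SVP in the gas phase goes with the lower reaction energy between the separate, relaxed molecules of the two sides, in the other one with the higher; in seven further pairs the barrier differs though the reaction energy does not.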